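Question: for the step `C[C@@]12OC(=O)[C@]1([C@@H](O)C1CCCCC1)NC(=O)[C@@H]2C[CH:2]=[O:1].O=[C:9]([C@H]1CCC[N:5]1[C:7]1=[CH:8]CCCC1)[OH:10]>>C[C@@]12OC(=O)[C@]1([C@@H](O)C1CCCCC1)NC(=O)[C@@H]2C[C@@H:2]([OH:1])[C@H:8]1CCCC/[C:7]1=[N+:5]1/CCC[C@@H]1[C:9](=O)[O-:10]`, which bonds change, what does the transition state look like, and how high is the barrier? We ran OrbMol v2, a neural network potential.

Two bonds have to form, C2-C8 and O1-H10, and one has to break, H10-O10. The reaction is an addition of a proline enamine to an aldehyde.

In the substrate, C2 is the aldehyde carbon, doubly bonded to O1, and a methylene group joins it to the ring system. In the cyclohexanone proline enamine, C8 is doubly bonded to C7, and C7 carries N5, the nitrogen of the proline ring. That ring also bears the carboxylic acid group, with H10 on O10. The enamine partner therefore supplies both the carbon and the hydrogen that the substrate's carbonyl group takes up.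

In the product, C2-O1 drops to a single bond and O1 carries the former H10 as a hydroxy group. C7-C8 drops to a single bond, N5-C7 rises to a double bond, and N5 bears a positive charge. O10 bears a negative charge in a carboxylate.

What are the distances at the saddle point? The transition state has a C2-C8 distance of 2.00 Å at the transition state. Of the two bonds to H10, O1-H10 at the transition state, 1.47 Å, is longer than H10-O10, 1.04 Å. For comparison, the optimised structures give a C2-C8 distance of 1.57 Å at the product end of the path and an O1-H10 distance of 1.00 Å. On the other side stands an H10-O10 distance of 0.98 Å at the reactant end of the path.

On the measure used next, GFN2-xTB supplied the Wiberg bond orders. How far has each bond changed at the saddle point? The three bonds drawn as forming or breaking show a C2-C8 bond order of 0.42 at the transition state, an O1-H10 bond order of 0.17 and an H10-O10 bond order of 0.67. The enamine unit has a C7-C8 bond order of 1.35 and an N5-C7 bond order of 1.36. The aldehyde group has a C2-O1 bond order of 1.44, and the acid group has an O10-C9 bond order of 1.23.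

How high is the climb, and where does the step come out? For the energies, the measure is free energy (Grimme, 1 M) in the gas phase, the zero the separated molecules, where nothing else is named. The calculation gives a barrier of 11.8 kcal/mol. Only one starting conformer was followed. For the whole step it finds a 0.8 kcal/mol reaction energy, between the separate, relaxed molecules of the two sides. A fit to DFT on like steps has the saddle point lowered by three tenths of a kcal/mol. The potential was trained on ωB97M-V/def2-TZVPD.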